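Start with what the drawing gives you, the groups on and next to the reacting atoms: `C#C[C:8](=[O:6])[NH:4][C:10](C)(C)[CH2:1][OH:3]>>C#C[C:8]1([OH:6])[NH:4][C:10]1(C)C.[O:3]=[CH2:1]`. The bonds that change in this step: a carbon-carbon bond forms, a hydrogen-oxygen bond forms, a carbon-carbon bond breaks, a hydrogen-oxygen bond breaks, a carbon-oxygen single bond becomes a double bond and a carbon-oxygen double bond becomes a single bond; the members of its class, steps that start from one molecule, drawn from two public data sets and recomputed here, share this pattern. For the class it counts which bonds change and which of them share an atom, nothing else in the molecule; no member has more than 10 non-hydrogen atoms.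

What is the molecule on the left? You are looking at an amide, `C#C[C:8](=[O:6])[NH:4][C:10](C)(C)[CH2:1][OH:3]`. C8 is its carbonyl carbon, double-bonded to O6, and it carries an ethynyl group as well as N4. N4 bears one hydrogen and links C8 to C10. What sits on C10? Two methyl groups, N4 and the methylene carbon C1, and no hydrogen at all. C1 carries two hydrogens and the hydroxyl group, which is O3 with its hydrogen H3.

Which bonds are at stake? Two bonds form, C10-C8 and O6-H3. Two break, C10-C1 and O3-H3. H3 changes its partner from O3 to O6. C1-O3 rises to a double bond, and C8-O6 drops to a single bond. At the saddle point, six of the seven named atoms form a ring, and the seventh lies outside it.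

And what do you get at the end? Two molecules. One is formaldehyde, `[CH2:1]=[O:3]`, made of C1 and O3. The other, `C#C[C:8]1([OH:6])[NH:4][C:10]1(C)C`, has a new three-membered ring of C8, N4 and C10, and C8 now bears a hydroxyl group beside its ethynyl group.

In this class one molecule passes through the saddle point; its barriers here are measured from the minimum at the reactant end of the path, at B3LYP-D3(BJ)/def2-SVP, gas phase, on that level's own geometries and harmonic frequencies. To the electronic barrier is added the change in zero-point energy, the energy that a molecule's vibrations keep even at absolute zero. This step's barrier goes from 79.5 kcal/mol in electronic energy to 74.2 kcal/mol with zero-point energy: by -5.3 kcal/mol. 162 of this class's steps give a median correction of -3.3 kcal/mol; their middle four fifths span -4.6 kcal/mol to -2.2 kcal/mol; the step told here lies under that range. With only the electronic barrier of a further step in hand: take off 3.3 kcal/mol, keep 1.3 kcal/mol as margin; at least four of five counted steps lay inside. Applied here the rule yields 76.2 kcal/mol, the calculation 74.2 kcal/mol; that leaves 2.0 kcal/mol, which is outside the margin.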